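The ring in which the bonds change holds five atoms, and the step that closes it is drawn as `[CH2:1]=[N+:7]=[N-:6].C/[N:2]=[CH:3]/CC(F)(F)F>>C[N:2]1[N:6]=[N:7][CH2:1][C@@H:3]1CC(F)(F)F`. The step drawn here, read from left to right, is a 1,3-dipolar cycloaddition of a diazo compound to an imine. Partner A is `[CH2:1]=[N+:7]=[N-:6]`, which bears C1, N6 and N7, and partner B is `C/[N:2]=[CH:3]/CC(F)(F)F`, which bears N2 and C3. Read around the ring, the atoms are C1, N7, N6, N2 and C3. Two new bonds form, C1-C3 and N6-N2. C1-N7 drops to a single bond, and so does C3-N2, while N7-N6 is drawn double on both sides. As for the groups on the reacting atoms, C1 carries two hydrogens, N2 carries a methyl group, and C3 carries one hydrogen and a methylene link to the trifluoromethyl group.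

The drawing leaves several questions open. How long are the new bonds at the transition state, and how far has each come? Which partner gives electrons? What does it cost to bend each partner into shape? How high is the barrier, and where does the step end?

The optimised transition state has lengths of 2.08 Å for C1-C3 and 2.21 Å for N6-N2 at the transition state. The product structure, for comparison, has C1-C3 measuring 1.54 Å at the product end of the path and N6-N2 measuring 1.37 Å. Bond orders are Wiberg bond orders in the IAO basis and charges are IAO charges, at B3LYP-D3(BJ)/def2-SVP. In these terms, the bond order of C1-C3 at the transition state, 0.45, is larger than that of N6-N2, 0.31. C1-C3 stands at 45% of its change in bond order at the transition state, and N6-N2 stands at 27% of its change in bond order. Among the bonds present in the partners, the transition state shows a bond order of 1.21 for C1-N7, a bond order of 1.53 for C3-N2 and a bond order of 2.34 for N7-N6. Where does this place the saddle point between reactants and product? The two forming bonds have made 36% of their change in bond order on average, and the transition state is early. Along the path the bonds change in one stage.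

Now the flow of electrons between the partners. Partner A has given up 0.15 e of charge at the transition state, and partner B has taken up 0.15 e of charge at the transition state. The frontier orbitals of the separate partners offer a gap of 5.6 eV from the HOMO of partner A to the LUMO of partner B at B3LYP-D3(BJ)/def2-SVP and a gap of 5.8 eV from the HOMO of partner B to the LUMO of partner A at B3LYP-D3(BJ)/def2-SVP.

The energies come next, and unless something else is named, an energy here is an electronic energy at PBE0-D3(BJ)/def2-TZVP on geometries from B3LYP-D3(BJ)/def2-SVP in the gas phase, and a barrier is counted from the separated molecules. For the cost of bending, the calculation finds that the electronic distortion energy of partner A at B3LYP-D3(BJ)/def2-SVP in the gas phase, 22.4 kcal/mol, is larger than that of partner B, 11.3 kcal/mol. Opposite these costs stands an electronic interaction energy of -17.1 kcal/mol between the two distorted partners at the transition state at B3LYP-D3(BJ)/def2-SVP in the gas phase. For the height of the step, the calculation gives a barrier in electronic energy above the separated molecules at PBE0-D3(BJ)/def2-TZVP//B3LYP-D3(BJ)/def2-SVP in the gas phase that comes to 17.1 kcal/mol. The computed step ends with a reaction energy of -31.1 kcal/mol in electronic energy between the separate, relaxed molecules of the two sides at PBE0-D3(BJ)/def2-TZVP//B3LYP-D3(BJ)/def2-SVP in the gas phase.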